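What can be read off the drawings before any number is asked for? The methyl member is `C[CH2:9][O:6][C:1](=O)[O:3]N` and the hydroxy member is `N[O:3][C:1](=O)[O:6][CH2:9]O`. In both, C9 is a methylene carbon bonded to O6. O6 is bonded to the carbonyl carbon C1, and C1 is bonded to O3, which bears the amino group. The products are carbon dioxide and `C[CH2:9][O:3]N` or `N[O:3][CH2:9]O`. Between reactant and product C9-O3 forms, C9-O6 breaks and C1-O3 breaks, and the four reacting atoms make a ring of four at the saddle point. The one change is the group on C9, a methyl group in one member and a hydroxy group in the other. It sits directly on an atom that gives up one bond and takes on another.

What would one say from the structures alone? The forecaster reasoned that the migrating carbon would be short of electrons at the saddle point. It reasoned that a methyl group could offer such a carbon only weak support. The forecaster argued that a lone pair of the hydroxy oxygen could donate into that carbon and stabilise the transition state. It thought that the hydroxy hydrogen might also find a contact with a neighbouring oxygen. The hydroxy member was therefore expected to have the lower barrier by a marked gap.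

What has to be fixed before an energy can be quoted? A convention: what follows is electronic energy at B3LYP-D3/TZVP in the gas phase wherever nothing else is named, with each barrier counted from the reactant as the data set optimised it on its own. The energies are the RGD1 data set's own, at B3LYP-D3/TZVP; the set assigned each saddle point to its reaction with a trained classifier and reports no path followed from any of them at a DFT level; bond orders and charges are ours, at B3LYP-D3(BJ)/def2-SVP on the data set's geometries. On the two barriers: the blind forecast that the hydroxy member would have the lower barrier holds: the barrier in electronic energy at B3LYP-D3/TZVP in the gas phase (above the reactant as the data set optimised it on its own) for the hydroxy member, 50.5 kcal/mol, is lower than that for the methyl member, 60.4 kcal/mol. How wide is the gap? The calculation gives that the barrier in electronic energy at B3LYP-D3/TZVP in the gas phase (above the reactant as the data set optimised it on its own) of the hydroxy member lies 9.9 kcal/mol below that of the methyl member. On the size of that gap: the blind forecast of 8.0 kcal/mol for the gap by which the hydroxy member would lie below the other, both barriers taken in electronic energy at B3LYP-D3/TZVP in the gas phase (above the reactant as the data set optimised it on its own), came out 1.9 kcal/mol too small, which counts as a hit.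

What does each saddle point look like? A word on the measures is needed: the charges are IAO charges and the bond orders are of Wiberg's kind, in the IAO basis, at B3LYP-D3(BJ)/def2-SVP on the data set's geometries. The group stands on C9. The bond to ask about next is C9-O6, and the calculation finds that the share of its change in bond order that C9-O6 has made at the transition state of the hydroxy member, 72%, is larger than that at the transition state of the methyl member, 65%. For the new bond to the same carbon it finds that the share of its change in bond order that C9-O3 has made at the transition state of the hydroxy member, 17%, is smaller than that at the transition state of the methyl member, 30%. Within each member, at the transition state of the methyl member, C9-O3 is less advanced than C9-O6, and C9-O6 is further along than C9-O3 at the transition state of the hydroxy member. The remaining breaking bond is C1-O3, where the share of its change in bond order that C1-O3 has made at the transition state of the methyl member, 34%, is larger than that at the transition state of the hydroxy member, 27%.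

Where does the charge sit? On the substituted carbon the calculation gives that the charge on C9 at the transition state of the methyl member, -0.01 e, is more negative than that at the transition state of the hydroxy member, 0.15 e. On the departing oxygen, the charge on O6 at the transition state of the methyl member, -0.49 e, is more positive than that at the transition state of the hydroxy member, -0.56 e. On the receiving oxygen, the charge on O3 at the transition state of the hydroxy member, -0.35 e, is more negative than that at the transition state of the methyl member, -0.32 e, and on the carbonyl carbon, the charge on C1 at the transition state of the methyl member, 0.64 e, and that at the transition state of the hydroxy member, 0.64 e, are about the same.

How are the two saddle points placed between their two sides? By the calculation, the transition state of the methyl member is central, and the transition state of the hydroxy member is early. For the energy of the whole step it gives that the reaction energy in electronic energy at B3LYP-D3/TZVP in the gas phase (between the molecules of the two sides, each as the data set optimised it on its own) for the hydroxy member, -7.8 kcal/mol, is lower than that for the methyl member, -3.7 kcal/mol.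

Does the share made by the new bond at the transition state go along with the barrier here? In this pair the lower barrier in electronic energy at B3LYP-D3/TZVP in the gas phase goes with the smaller share of its change in bond order that C9-O3 has made at the transition state.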